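`O=C(C(F)F)[N:6]1[CH:1]=[CH:2][CH2:8]1`

A: N6 carries an acyl group whose carbonyl carbon bears a difluoromethyl group, and that difluoromethyl group stands two bonds from N6. The same N6 is bonded to C1 and to C8, so it has three bonds to carbon and holds no hydrogen. C1 and C2 each hold one hydrogen and share a double bond. C8 is a methylene carbon bonded to C2 and to N6.

B: So the ring has four atoms, with nitrogen among them. Write out the reaction.

A: The reaction as drawn is `O=C(C(F)F)[N:6]1[CH:1]=[CH:2][CH2:8]1>>O=C(C(F)F)/[N:6]=[CH:1]/[CH:2]=[CH2:8]`. As drawn, from left to right, this step is a ring opening of N-acyl-2-azetines to N-acyl-1-azadienes.

B: Name the bonds that change in the drawing.

A: N6-C8 breaks. N6-C1 rises to a double bond. C2-C8 rises to a double bond. C1-C2 drops to a single bond. On the right, the acyl group still sits on N6, and C8 is a terminal methylene carbon.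

B: So the chain runs N6, C1, C2, C8. What do the numbers for this step count from?

A: Unless something else is named, barriers are counted from the minimum at the reactant end of the path and given in electronic energy, in the gas phase, at B3LYP-D3(BJ)/def2-SVP. For the bonds, by bond order is meant the Wiberg bond order in the IAO basis, by charge the IAO charge. Along the path the bonds change in one stage.

B: Take N6-C8. What are its length and the energy at a point near the start?

A: 3% into the stretch of the path in which the bonds change, the electronic energy at B3LYP-D3(BJ)/def2-SVP in the gas phase stands at 11.4 kcal/mol above the minimum at the reactant end of the path; N6-C8 is 1.62 Å long (bond order 0.91).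

B: Where does the transition state lie?

A: 58% of the stretch of the path in which the bonds change lies before the transition state.

B: How high is it?

A: The path carries a barrier that comes to 36.0 kcal/mol in electronic energy above the minimum at the reactant end of the path at B3LYP-D3(BJ)/def2-SVP in the gas phase. Beside it stands a barrier that comes to 37.7 kcal/mol in electronic energy above the minimum at the reactant end of the path at ωB97M-V/def2-TZVP//B3LYP-D3(BJ)/def2-SVP in the gas phase.

B: How far has the bond change come at the transition state?

A: Judged by how far the bond change has come at the transition state, 48% (under 40% early, over 60% late), the transition state is central; the per cent of the stretch says where it lies on the way, which is another measure.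

B: Where on the path does N6-C8 reach the midpoint of its change?

A: N6-C8 has made half of its change by 59% of the stretch of the path in which the bonds change.

B: Which length and bond order does N6-C8 have past the transition state, and at what energy?

A: 75% into the stretch of the path in which the bonds change, the electronic energy at B3LYP-D3(BJ)/def2-SVP in the gas phase stands at 32.2 kcal/mol above the minimum at the reactant end of the path; N6-C8 is 2.17 Å long (bond order 0.33). The point at 75% of that stretch is not the path's end: its energy stands 39.8 kcal/mol above the minimum at the product end of the path. The calculation finds a -7.6 kcal/mol reaction energy in electronic energy between the minima at the two ends of the path at B3LYP-D3(BJ)/def2-SVP in the gas phase.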